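`O=[C:1]1[CH:8]=[C:9](c2ccco2)[C@@H:4]1F`

The bonds to be made and broken lie among C1, C4, C8 and C9 in `O=[C:1]1[CH:8]=[C:9](c2ccco2)[C@@H:4]1F>>O=[C:1]=[CH:8]/[C:9](c1ccco1)=[CH:4]\F`.

As drawn, from left to right, this step is an electrocyclic ring opening of a cyclobutenone to a vinylketene.

What is the reactant? It is a ketone whose carbonyl carbon stands in a four-membered ring of carbon atoms. Walking round that ring from the carbonyl carbon gives C1, C8, C9, C4 and back to C1. C8 and C9 share the ring's double bond, and C4 is the one saturated carbon of the ring.

What is the product? It has no four-membered ring. Its atoms form an open chain that runs from the oxygen through C1, C8 and C9 to C4, with the ketene unit at the C1 end and a fluorine-bearing alkene carbon at the C4 end. Reactant and product are neutral isomers, one molecule on each side, with no formal charge drawn on either.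

Which bond is lost? C1-C4 breaks. It is the one bond that goes, and no bond forms between atoms that are unconnected in the reactant.

Which bonds change their order? C1-C8 rises to a double bond. C9-C4 rises to a double bond. C8-C9 drops to a single bond. These three bonds join the same four carbon atoms on both sides of the arrow.

What does each reacting atom carry? C1 bears the oxygen, in the reactant and in the product alike. C8 bears one hydrogen and no other group. C9 bears a furan ring, bound through the ring carbon next to the furan oxygen. C4 bears one hydrogen and one fluorine, and it is a stereocentre in the reactant; in the product it is an alkene carbon and the stereocentre is gone.

Where do these groups stand relative to the breaking bond? The fluorine stands on one end of C1-C4, and the oxygen stands on the other end. The furan ring stands on C9, a neighbour of C4. The furan ring itself is drawn the same on both sides, and none of its bonds is on the list of changes.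

How far along the path from this reactant to this product does the saddle point lie?

How far a bond has come means the share that it has made of its change in Wiberg bond order between the path's two ends; energies are electronic, at B3LYP-D3(BJ)/def2-SVP, in the gas phase, counted from the minimum at the reactant end of the path.

The step has a barrier of 33.1 kcal/mol and a reaction energy of -2.8 kcal/mol.

The saddle point in numbers: C1-C4 2.12 Å (bond order 0.40).

There the breaking bond has come 58% of its way; in its class, 632 steps computed alike, the median is 59% and eight of ten lie between 56% and 63%: this step lies inside that span.

These steps split at their median reaction energy, -1.5 kcal/mol: the half with the lower reaction energies has its saddle points at a median of 58%, the other half at 60%: in this class the bonds have come less far at the saddle points of the steps with the lower reaction energies; this step is of the half with the lower reaction energies.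

Beside two other classes computed alike, from the most downhill on, each with its median reaction energy and the median of how far the bonds have come at its saddle points: a 1,3-dipolar cycloaddition of an azomethine ylide to an alkyne, 123 steps: -67.2 kcal/mol, 21%; a [2+2] cycloaddition of a ketene with an alkene to a cyclobutanone, 53 steps: -28.4 kcal/mol, 41%; this step's class, 632 steps: -1.5 kcal/mol, 59%.

Within 4 points of the median of this step's class: there lie eight of ten or more of its steps, and so much a next step of the class has to allow for; less far the lower that next step's reaction energy.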